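`C[c:7]1[n:1][n:8][cH:6][n:10][n:11]1.C1CC1[CH:9]=[CH2:3]>>C[C@@:7]12[N:1]=[N:8][C@@H:6]([N:10]=[N:11]1)[CH2:3][C@H:9]2C1CC1`

`C[c:7]1[n:1][n:8][cH:6][n:10][n:11]1.CCS[CH:9]=[CH2:3]>>CCS[C@H:9]1[C@:7]2(C)[N:1]=[N:8][C@@H:6]([N:10]=[N:11]2)[CH2:3]1`

The two reactions drawn here belong to one class: read from left to right, each is a Diels-Alder reaction of an azine with an alkene or allene.

One group separates the two structures: the group on C9 is a cyclopropyl ring in the cyclopropyl member and an ethylthio group, bound through its sulfur atom, in the ethylthio member. C9 is an alkene carbon that gains a bond in the reaction, and the changed group stands directly on this reacting atom. The other alkene carbon, C3, is an unsubstituted methylene end. The azine is the same in both members: a six-membered ring of four nitrogen atoms and two carbon atoms, running C7, N1, N8, C6, N10, N11, with a methyl group on C7 and a hydrogen on C6. In both members two bonds form, C7-C9 and C6-C3, and they join the alkene to the two ring carbons, which stand opposite each other. No bond is drawn as breaking. C9-C3 drops to a single bond. In the ring, C7-N1, C7-N11, C6-N8 and C6-N10 drop to single bonds, while N1-N8 and N11-N10 rise to double bonds. Each product is a bridged bicycle: C7 and C6 are the bridgeheads, linked by three bridges of two atoms each, N1-N8, N11-N10 and C9-C3.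

For either member a barrier is the height above the separated molecules; which barrier is the lower is said only for gaps over 1.0 kcal/mol; both media use one set of geometries, optimised in the gas phase; the barriers are given in electronic energy, all of them at B3LYP-D3(BJ)/def2-SVP. For the cyclopropyl member the barrier in the gas phase is 10.0 kcal/mol, for the ethylthio member it is 8.6 kcal/mol: the ethylthio member has the lower barrier, by 1.4 kcal/mol. In a conductor-like polarizable continuum model of acetonitrile the barrier is 9.1 kcal/mol for the cyclopropyl member and 8.0 kcal/mol for the ethylthio member; the ethylthio member's is the lower by 1.1 kcal/mol. From the gas phase to the conductor-like model of acetonitrile the cyclopropyl member's barrier moves by -0.9 kcal/mol and the ethylthio member's by -0.6 kcal/mol; the gap, the ethylthio member's barrier less the cyclopropyl member's, goes from -1.4 kcal/mol to -1.1 kcal/mol: a move of 0.3 kcal/mol. For the 406 pairs counted in this class, which 314 reactions make up, 1.1 kcal/mol is the median size of a barrier's move and 0.7 kcal/mol that of a gap's; eight of ten gaps move by 1.4 kcal/mol or less; counted over the 254 pairs whose gap is called in the gas phase: the same order in the conductor-like model of acetonitrile in 192, the other order in 5, too close to call in 57; the count takes in this pair too. For a further pair of this class, the gap in the gas phase stands for the gap in the conductor-like model of acetonitrile, give or take 1.4 kcal/mol in eight cases of ten; against a gap's 0.7 kcal/mol, a barrier's own median move is 1.1 kcal/mol: more, but not twice as much; what is counted is what the change of medium does to a pair's gap, not the error of the continuum model. This pair's own move of the gap, 0.3 kcal/mol, lies within the 1.4 kcal/mol that covers eight cases of ten; the pair's order holds: the ethylthio member has the lower barrier in the gas phase and in the conductor-like model of acetonitrile.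

How often such an estimate holds was counted on some computed cases of the class; for further cases it may hold less often.

With the geometries unchanged, a better level, ωB97M-V/def2-TZVP, gives gas-phase barriers of 14.2 kcal/mol for the cyclopropyl member and 15.2 kcal/mol for the ethylthio member. By those values the two barriers are too close to rank. In acetonitrile, by the same solvent shifts as above, they become 13.3 kcal/mol for the cyclopropyl member and 14.6 kcal/mol for the ethylthio member, so there the cyclopropyl member has the lower barrier, the reverse of the order found above.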